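Look first at what the forecaster had in front of it. It could see the reactant `C/[C:3](=[CH:4]/[C:6](=[O:2])C(F)(F)F)[O:9][C:8](=O)C(C)C` and the product `CC(=O)/C=C(\OC(=O)C(C)C)C(F)(F)F`, the bonds that change, the level and the medium. What could it not see? Any number of the calculation: no energy, no length, no bond order.

You can read the same structures yourself. An isobutyryl group sits on O9 through its carbonyl carbon C8. O9 is bonded to C3, which carries a methyl group, and C3 is double-bonded to C4. C4 is joined to C6, which carries the trifluoromethyl group and the ketone oxygen O2. What has to happen? O2-C8 forms and O9-C8 breaks, and the acyl group moves from one oxygen to the other. In the backbone, C6-C4 and C3-O9 each rise to a double bond, while O2-C6 and C4-C3 each drop to a single bond.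

How would you reason from here? The forecaster pictured an acyl transfer in one concerted motion. It expected C8 to be handed across a cyclic arrangement of O9, C3, C4, C6, O2 and C8. It expected C8 to pass through a tetrahedral-like geometry. The forecaster reasoned that O2 should be a poor nucleophile because its carbon carries the trifluoromethyl group. That weakness should raise the barrier. It should also demand a forming bond that has come some way before the system can profit from it. The forecaster reasoned that the product should be the more comfortable arrangement, with a plain methyl ketone at C3. The step should then run somewhat downhill, and that should pull the transition state back toward the reactant. The forecaster judged that these two effects would roughly cancel. It expected a central transition state. Both carbon-oxygen distances should lie in the range of a partial bond to a tetrahedral acyl carbon. It expected the breaking O9-C8 to be stretched less than the forming O2-C8 is long.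

How high should the climb be? The forecaster pictured an uncatalysed migration through a cyclic transition state. It expected partial charge separation with nothing around the molecule to relieve it. The forecaster concluded that the weakly nucleophilic fluorinated oxygen should push the barrier slightly up.

Now open the calculation. Energies need a convention: the level is ωB97M-V/def2-TZVP//B3LYP-D3(BJ)/def2-SVP in the gas phase and the energies are given in electronic energy, unless something else is named; a barrier is counted from the minimum at the reactant end of the path. How high is the climb, then? The computed figure is a barrier of 14.5 kcal/mol in electronic energy above the minimum at the reactant end of the path at ωB97M-V/def2-TZVP//B3LYP-D3(BJ)/def2-SVP in the gas phase. The blind forecast of 31.0 kcal/mol for the barrier in electronic energy above the minimum at the reactant end of the path at ωB97M-V/def2-TZVP//B3LYP-D3(BJ)/def2-SVP in the gas phase came out 16.5 kcal/mol too high. And the two ends of the path? Here the calculation has a reaction energy in electronic energy between the minima at the two ends of the path at ωB97M-V/def2-TZVP//B3LYP-D3(BJ)/def2-SVP in the gas phase that comes to -0.4 kcal/mol. How many stages are there? The path has a single stage.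

Turn now to the two carbon-oxygen bonds at C8. Take O9-C8, the bond that breaks. The path opens with O9-C8 measuring 1.40 Å at the reactant end of the path and passes through O9-C8 measuring 1.82 Å at the transition state. The forecast of 1.82 Å for O9-C8 came out exactly right, which counts as a hit. Then comes O2-C8, the new bond. The optimised product end has O2-C8 measuring 1.40 Å at the product end of the path, and the saddle point has O2-C8 measuring 1.81 Å at the transition state. The forecast of 1.95 Å for O2-C8 came out 0.14 Å too long, which counts as a hit. Side by side, O2-C8 at the transition state, 1.81 Å, and O9-C8, 1.82 Å, are about the same.

How far has each bond come? Charges are IAO charges and bond orders are Wiberg bond orders in the IAO basis, at B3LYP-D3(BJ)/def2-SVP. The saddle point shows a bond order of 0.41 for O2-C8 at the transition state and a bond order of 0.41 for O9-C8. Along the backbone you find a bond order of 1.41 for C6-C4 and a bond order of 1.42 for O2-C6. The other end of the backbone has a bond order of 1.46 for C3-O9 and a bond order of 1.29 for C4-C3.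

What about the three atoms at the exchange? The acyl carbon shows a charge of 0.53 e on C8 at the reactant end of the path and a charge of 0.54 e on C8 at the transition state. The departing oxygen carries a charge of -0.33 e on O9 at the reactant end of the path and a charge of -0.40 e on O9 at the transition state. The incoming oxygen carries a charge of -0.39 e on O2 at the reactant end of the path and a charge of -0.39 e on O2 at the transition state.

Now put the exchange on a scale. O2-C8 has covered 43% of the way to its product bond order, and O9-C8 has covered 57% of the way to its product bond order. The two forming and breaking bonds have made 50% of their change in bond order on average. The blind forecast that the transition state would be central holds: the transition state is central.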